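Question: what are the two sides of the step `CO[C:2](=O)[CH-:9][N+:7](C)(C)[CH2:1][C:3](OC(F)(F)F)=[CH2:8]>>CO[C:2](=O)[C@H:9]([CH2:8][C:3](OC(F)(F)F)=[CH2:1])[N:7](C)C`, and which bonds change between them?

C8-C9 has to be made and C1-N7 has to be broken. As drawn, from left to right, this step is a [2,3]-sigmatropic rearrangement of an allylic sulfonium or ammonium ylide.

The reactant is an overall neutral molecule that carries two formal charges: N7 is a positively charged nitrogen, and C9, bonded directly to it, is a negatively charged carbon bearing one hydrogen. Besides C9, N7 carries two methyl groups and the methylene carbon C1. C9 also bears the methyl ester group, whose carbonyl carbon is C2. C1 is joined to C3, and C3 carries a trifluoromethoxy group through its oxygen and a double bond to the methylene end C8. The two sides are isomers: no atom enters or leaves.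

The product has no formal charges. N7 is an uncharged dimethylamino nitrogen attached to C9. C9 now has four different substituents, namely one hydrogen, the ester group, N7 and C8, and the product is drawn with one configuration at this stereocentre. The three-carbon allyl unit C1, C3, C8 is attached to N7 through C1 on the reactant side and to C9 through C8 on the product side. C3-C1 rises to a double bond, and C8-C3 drops to a single bond. C1 ends as the methylene end of the alkene, bonded to C3 and two hydrogens.

Only the level of the energy changes: the geometries are those of B3LYP-D3(BJ)/def2-SVP; by reaction energy is meant the difference between the reactant and the product, each at its lowest located minimum; all energies are electronic energies in the gas phase. This step's reaction energy reads -38.8 kcal/mol at B3LYP-D3(BJ)/def2-SVP and -36.7 kcal/mol at B3LYP-D3(BJ)/def2-TZVP: the reaction energy shifts by +2.1 kcal/mol. Within the class, over 43 counted steps, the same change of level shifts the reaction energy by +5.6 kcal/mol in the median, by +1.6 kcal/mol to +6.2 kcal/mol in eight of ten; among those counted, this step lies inside that span. Given a further step of the class, the reaction energy at B3LYP-D3(BJ)/def2-TZVP is estimated as the one at B3LYP-D3(BJ)/def2-SVP plus 5.6 kcal/mol, give or take 4.0 kcal/mol, as far as that span reaches from the median; what the margin covers is the shift's spread among the counted steps, not the error of either level. For this step the rule yields -38.8 kcal/mol plus 5.6 kcal/mol, that is -33.2 kcal/mol, against -36.7 kcal/mol at B3LYP-D3(BJ)/def2-TZVP, a gap of 3.5 kcal/mol, inside the margin.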